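Which bonds change in `CC/[CH:6]=[CH:3]\[O:1][CH2:8]/[CH:2]=[CH:9]/C>>CC[C@@H:6]([C@H:9](C)[CH:2]=[CH2:8])[CH:3]=[O:1]`, and how high is the barrier of this step?

The bond to make is C6-C9 and the bond to break is O1-C8. As drawn, from left to right, this step is a Claisen-type [3,3]-sigmatropic rearrangement of an allyl vinyl or allyl aryl ether, sulfide or amine. Let us look at the reactant. It is an open chain with a single oxygen in it, O1, and that oxygen carries two different carbon arms. On one side stands the vinyl arm: O1 is bonded to C3, and C3 is double-bonded to C6. C3 bears one hydrogen, and C6 bears one hydrogen and an ethyl group. The ethyl group and O1 are drawn cis across that double bond. On the other side stands the allyl arm: O1 is bonded to the methylene carbon C8, C8 is bonded to C2, and C2 is double-bonded to C9. C2 bears one hydrogen, and C9 bears one hydrogen and a methyl group. The methyl group and C8 are drawn trans across that double bond. The two atoms that meet, C6 and C9, are the substituted ends of the two arms. Four other bonds change their order. C3-O1 rises to a double bond. C6-C3 drops to a single bond. C8-C2 rises to a double bond. C2-C9 drops to a single bond. At the saddle point the reacting atoms O1, C3, C6, C9, C2 and C8 form a ring of six atoms, in a boat shape. The product has a new aldehyde group, with O1 as its oxygen on C3, and a new vinyl group, in which C8 is now a methylene end. C6 now bears the aldehyde group, the ethyl group, one hydrogen and C9. C9 bears the methyl group, the vinyl group, one hydrogen and C6. Both are stereocentres, each drawn with a defined configuration.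

On geometries from B3LYP-D3(BJ)/def2-SVP throughout: electronic energies in the gas phase, with barriers from the reactant at its lowest located minimum. The barrier of this step: 29.2 kcal/mol at B3LYP-D3(BJ)/def2-SVP; 35.6 kcal/mol at ωB97M-V/def2-TZVP; the move, +6.4 kcal/mol. Its class, 2,091 steps computed alike, has a median of +6.1 kcal/mol for that change, with eight of ten from +4.8 kcal/mol to +7.6 kcal/mol: this step lies inside that span. A next step of this class computed alike: its barrier at B3LYP-D3(BJ)/def2-SVP plus the class's median, give or take 1.5 kcal/mol, is what to expect at ωB97M-V/def2-TZVP: it held in eight of ten or more of these steps. This step's own sum, 35.3 kcal/mol, misses its barrier at ωB97M-V/def2-TZVP by 0.3 kcal/mol: within the allowance.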